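On the reacting atoms of `C[C:4]([CH3:6])=[CH:5][N-:8][N+:7]#[C:3]C1CCCC1>>C[C:4](=[CH2:6])/[CH:5]=[N:8]\[N:7]=[CH:3]\C1CCCC1`, a cyclopentyl group sits on the nitrile carbon C3, and two methyl groups sit on C4, the far carbon of the vinyl group; the labelled methyl carbon C6 bears the migrating hydrogen H6. As drawn, from left to right, this step is a [1,6] shift of hydrogen from a methyl group, cis to the dipole on the far carbon of the vinyl group, to the nitrile carbon of an N-vinyl nitrile imine, giving an azine. This shift is one of two rival steps of this nitrile imine, and this calculation does not show it to beat the other, ring closure to a 4H-pyrazole. The reactant `C[C:4]([CH3:6])=[CH:5][N-:8][N+:7]#[C:3]C1CCCC1` is neutral overall, with a formal positive charge on N7 and a formal negative charge on N8. C3 is triply bonded to N7, and N8 carries the vinyl unit through C5, which bears one hydrogen and is double-bonded to C4. H6-C3 forms and H6-C6 breaks. C6-C4 rises to a double bond, C5-N8 rises to a double bond, C4-C5 drops to a single bond, and N7-C3 drops to a double bond. The product `[CH2:6]=[C:4](C)/[CH:5]=[N:8]\[N:7]=[CH:3]\C1CCCC1` carries no formal charge: C3 now bears the former H6 beside the cyclopentyl group, and C6 is a methylene end on C4. Geometries from B3LYP-D3(BJ)/def2-SVP; on them electronic energies in the gas phase, barriers from the reactant at its lowest located minimum. The barrier of this step: 26.5 kcal/mol at B3LYP-D3(BJ)/def2-SVP; 27.0 kcal/mol at B3LYP-D3(BJ)/def2-TZVP; the move, +0.5 kcal/mol. Computed alike, 99 steps of its class show a median move of +0.5 kcal/mol; the middle eight tenths reach from +0.3 kcal/mol to +1.0 kcal/mol: this step lies inside that span. Little comes from the class's median move, +0.5 kcal/mol, so look to the allowance; for a next step of this class computed alike, add the class's median to its barrier at B3LYP-D3(BJ)/def2-SVP and allow 0.5 kcal/mol either way for the barrier at B3LYP-D3(BJ)/def2-TZVP: of the steps counted, eight of ten or more bear that out. With nothing added this step's barriers at B3LYP-D3(BJ)/def2-SVP and at B3LYP-D3(BJ)/def2-TZVP lie 0.5 kcal/mol apart; the sum comes to 27.0 kcal/mol with the median, 0.0 kcal/mol away: within the allowance. The 99 steps counted include this step.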